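At the reactant end of the path, before any bond has started to change, two molecules sit as partners, and the whole change reads `FC(F)[C:2]#[N+:7][S-:8].C[C:6](c1cccnc1)=[CH2:4]>>C[C@@:6]1(c2cccnc2)[C:2](C(F)F)=[N:7][S:8][CH2:4]1`. As drawn, from left to right, this step is a 1,3-dipolar cycloaddition of a nitrile sulfide to an alkene.

Take the partners one at a time, the way I take two bottles off the shelf. The nitrile sulfide is `FC(F)[C:2]#[N+:7][S-:8]`: a chain of three atoms in which C2 is triple-bonded to N7 and N7 is bonded to S8. As drawn, N7 carries the formal plus charge and S8 the formal minus charge. C2 bears the one substituent on that chain, a difluoromethyl group, whose carbon holds two fluorines and a hydrogen. The alkene is `[CH2:4]=[C:6](C)c1cccnc1`. Its double bond runs between C6 and C4, and the two ends look nothing alike. C4 is a bare methylene end with two hydrogens. C6 has no hydrogen; it bears a methyl group and a pyridine ring, with one ring carbon between the point of attachment and the ring nitrogen.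

Now match the ends. C2 meets C6, and S8 meets C4. C2-C6 forms, a new carbon-carbon bond. S8-C4 forms, a new sulfur-carbon bond. Nothing drawn breaks outright. C2-N7 drops to a double bond. C6-C4 drops to a single bond. The nitrogen-sulfur link stays drawn as a single bond.

The product is `C[C@:6]1(c2cccnc2)[CH2:4][S:8][N:7]=[C:2]1C(F)F`, with a five-membered ring holding one sulfur, one nitrogen and three carbons. The formal charges of the nitrile sulfide are gone from the drawing. C2 now sits in a carbon-nitrogen double bond inside the ring and still bears the difluoromethyl group. C6 ends up with four carbon neighbours: the methyl group, the pyridine ring, C2 and C4. These four differ, so C6 is a stereocentre, drawn in one configuration. C4 is now a ring methylene between C6 and S8, and S8 links C4 to N7. On the two atoms of the C2-C6 bond sit the difluoromethyl group on one side and the methyl group and pyridine ring on the other. The two atoms of the S8-C4 bond bear nothing beyond the two hydrogens on C4.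

Energies are electronic, at B3LYP-D3(BJ)/def2-SVP in the gas phase, counted from the complex of the two partners; how far a bond has come means the share made of its change in Wiberg bond order between the path's two ends. The barrier comes to 12.3 kcal/mol, the reaction energy to -35.2 kcal/mol. The saddle point has C2-C6 at 2.28 Å (bond order 0.26) and S8-C4 at 2.66 Å (bond order 0.30). There the two forming bonds have come 29% of their way on the mean; in its class, 410 steps computed alike, the median is 27% and eight of ten lie between 22% and 32%: this step lies inside that span. Up to a reaction energy of -33.6 kcal/mol, their median, these steps make up the more downhill half, with saddle points at a median of 26%; the other half at 29%: in this class the bonds have come less far at the saddle points of the more downhill steps; this step is of the more downhill half. Three classes, computed alike and ordered by their median reaction energies, each with that median and, behind it, the median of how far the bonds have come at its saddle points: this step's own class, 410 steps: -33.6 kcal/mol, 27%; 36 steps of the kind a transfer of two hydrogens from an amine borane to an imine: -19.1 kcal/mol, 38%; 34 steps of the kind a Nazarov cyclisation: -2.8 kcal/mol, 45%. Eight of ten or more of the steps of this step's class keep within 5 points of its median; allow for as much on a next step of the class; less far the more downhill that next step is. This step's reaction energy is better taken from ωB97M-V/def2-TZVP, which on the same geometries gives -46.7 kcal/mol. At ωB97M-V/def2-TZVP the median reaction energy for this step's class would be about -44 kcal/mol in place of -33.6 kcal/mol.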